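How high is the barrier for the step on our board? Here it is: `[CuH:4]<-1(<-[CH:3](Cn2/c(n(c3c2cccc3)CCN(CC)CC)=N\[H])=[CH2:2]1)<-[C]1N(c2c(C)cc(C)cc2C)C=CN1c1c(C)cc(C)cc1C>>[Cu:4]([CH2:2][CH2:3]Cn1/c(=N\[H])n(c2c1cccc2)CCN(CC)CC)<-[C]1N(C=CN1c1c(C)cc(cc1C)C)c1c(C)cc(C)cc1C`. The drawing shows an insertion of an alkene into a copper-hydrogen bond that leaves copper on the end carbon. We start by reading the left side of the drawing: Cu4 carries H4, and it holds C3 and C2 side-on, as the carbons of a double bond. In the starting complex Cu4 bears a dimesityl imidazolylidene carbene. C2 is a terminal methylene carbon. C3 carries a methylene bonded to a nitrogen of a fused bicyclic ring, and that ring also bears an imine and a chain ending in a diethylamino group. Which atoms move? By the drawing, C3-H4 forms while Cu4-H4 and Cu4-C3 break. On the right side of the drawing, Cu4 sits on C2 and keeps its carbene, C2 and C3 are joined by a single bond, and the fused ring with its imine and its chain stays as it was.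

Now we put the open questions on the board. Which way round does the addition run? The drawing set the direction of addition, the calculation did not find it, and the direction that puts Cu4 on C3 is not told here. Does the hydride go for some other part of the molecule before it reaches the alkene? Whether the hydride would take another group of the molecule first was not examined. Which spin state do we work in? All three points were computed as singlets.

Behind both geometries and energies stands OrbMol v2, which is a neural network potential; it was trained to reproduce ωB97M-V/def2-TZVPD, and a small network, taught at that level on copper hydride insertions that leave copper on the inner carbon and on like steps at other metals, but on none that leave copper on the end carbon, corrected both geometries and energies.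

With that in hand, we follow the shape along the path. What happens to the hydride on copper? Cu4-H4 is 1.56 Å before the step and 1.61 Å in the transition structure. How far has H4 come toward its new carbon? C3-H4 is 1.58 Å at the transition state. What does copper do with C3 meanwhile? Cu4-C3 goes from 2.01 Å before the step to 2.03 Å at the saddle point. And the alkene carbons? Before the step C3-C2 is 1.39 Å, at the transition state 1.45 Å. We turn now to the last point on the path. No bond lengths are quoted for the end, as too few were checked.

That brings us back to our opening question. Barriers count from the first minimum, in gas-phase electronic energy. On our board the step carries a barrier of 12.0 kcal/mol. The path began from a single starting conformer. The end lies 19.2 kcal/mol below the start, and next to it we write 31.2 kcal/mol for the reverse step. Zero-point energy is not part of the electronic energies, and a hydrogen moves in this step.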